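Student: In `COc1c(O[C@H]2[C@@H]([C@H]([C@@H]([C@@H](CO)O2)O)O)O)c(OC)cc(/[CH:2]=[CH:1]/C(C)=O)c1.[cH:4]1o[cH:9][cH:6][cH:3]1>>O1[C@@H]([C@@H](O)[C@H](O)[C@@H](O)[C@@H]1Oc1c(OC)cc([C@H:2]2[C@H:1](C(=O)C)[C@@H:4]3[CH:3]=[CH:6][C@H:9]2O3)cc1OC)CO`, which bonds change as the substrate meets the furan, and how does the transition state look?

Tutor: C2-C9 and C1-C4 have to form, and these are the new bonds of the product. Nothing in the drawing comes apart outright. C2-C1 becomes single, C9-C6 and C3-C4 each drop to a single bond, and C6-C3 becomes double. In the product the furan oxygen bridges C4 and C9. The drawing shows a Diels-Alder reaction.

Now look at what sits on the reacting atoms. C2 carries the aromatic ring, with its two methoxy groups and the sugar attached through oxygen, and C1 carries the acetyl group. C9 and C4 are the furan carbons bonded to the ring oxygen, and C6 and C3 are the two carbons between them. So the two ends of the alkene differ, and the two ends of the furan are alike in the drawing.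

That raises some open questions. Which forming bond is the shorter at the transition state? How much bonding does each carry there? Does charge pass between the partners, and in which direction? And what is the barrier? The energies and geometries rest on OrbMol v2, which is a neural network potential. The potential was trained to match ωB97M-V/def2-TZVPD. Geometries and energies both carry a correction from a small network taught on similar steps at the potential's target DFT level.

Take the distances first. C2-C9 at the transition state, 2.04 Å, is shorter than C1-C4, 2.17 Å. For comparison, the new bonds of the product appear as C2-C9 measuring 1.56 Å in the path's last minimum and C1-C4 measuring 1.57 Å at the path's product end.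

Now the bonding at the transition state. Wiberg bond orders and charges stem from GFN2-xTB. The forming bonds show a bond order of 0.41 for C2-C9 at the transition state and a bond order of 0.33 for C1-C4. The alkene bond of the substrate stands with a bond order of 1.37 for C2-C1. Around the furan ring, the carbon-carbon bonds show a bond order of 1.29 for C9-C6, a bond order of 1.56 for C6-C3 and a bond order of 1.31 for C3-C4.

Which way has charge gone? The furan has given up electron density at the saddle point, and the substrate has taken up electron density at the saddle point.

Now to the energy: gas-phase electronic energy is meant, measured from the two partners' complex. The calculation gives the step a barrier of 24.6 kcal/mol. And where does the step finish? The computed balance of the step is an energy of reaction of -4.6 kcal/mol from start to end of the path. Only one starting arrangement and conformer of the partners was followed. The carbonyl group on the alkene lies under the diene (endo), and the other approach is not told here.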